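Take the step as drawn, `CC(=O)/[C:7](=[CH:5]\COC[CH:9]=[CH2:6])[CH:4]=[CH2:1]>>CC(=O)[C:7]1=[CH:4][CH2:1][CH2:6][C@H:9]2COC[C@@H:5]21`, and ask yourselves what sits on the reacting atoms. An acetyl group sits on C7, which is double-bonded to C5 and singly bonded to C4. C4 in turn is double-bonded to C1, the methylene end of that unit. What hangs on C5? A three-atom tether: a methylene, the ether oxygen and a second methylene, which leads to C9. C9 is double-bonded to C6, another methylene end, and it carries nothing else but the tether.

The step drawn here, read from left to right, is an intramolecular Diels-Alder reaction.

Which bonds must change? Two bonds form, C5-C9 and C1-C6. In the drawing, C7-C4 rises to a double bond, while C5-C7, C4-C1 and C9-C6 each drop to a single bond. The product as drawn holds a six-membered carbon ring fused to a five-membered ring with the ether oxygen in it.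

Now, what would you predict from the structures alone? The forecaster reasoned that the short tether would pull C5 and C9 close before C1 and C6 could approach. It expected C5-C9 to change before C1-C6 along the path. The forecaster expected both bonds to form in one stage, through a single transition state with no intermediate. The forecaster pictured that transition state as central, roughly midway along the path. The forecaster reasoned that an unactivated alkene and a trans ring fusion would give a barrier above that of a well-matched intermolecular case.

Let us fix our terms and then walk the path. The setting, unless another is named: electronic energy, B3LYP-D3(BJ)/def2-SVP, the gas phase, with a barrier measured from the minimum at the reactant end of the path. By bond order is meant the Wiberg bond order in the IAO basis, by charge the IAO charge.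

Put your eye on C5-C9 and C1-C6: 1% into the stretch of the path in which the bonds change, the electronic energy at B3LYP-D3(BJ)/def2-SVP in the gas phase stands at 8.2 kcal/mol above the minimum at the reactant end of the path; C5-C9 is 2.59 Å long (bond order 0.06), C1-C6 is 2.94 Å long (0.05).

Where does the transition state lie? The transition state is reached at 48% of the stretch of the path in which the bonds change.

Now look at C5-C9 and C1-C6 once more: 49% into the stretch of the path in which the bonds change, the electronic energy at B3LYP-D3(BJ)/def2-SVP in the gas phase stands at 15.9 kcal/mol above the minimum at the reactant end of the path; C5-C9 is 2.14 Å long (bond order 0.37), C1-C6 is 2.36 Å long (0.33).

The point at 49% of that stretch is not the path's end: its energy stands 57.9 kcal/mol above the minimum at the product end of the path. The step has a -42.0 kcal/mol reaction energy between the minima at the two ends of the path, in electronic energy at B3LYP-D3(BJ)/def2-SVP in the gas phase.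

How far have the forming bonds come at the saddle point? The blind forecast that the transition state would be central does not hold: at the transition state the two forming bonds stand, on average, at 34% of their change in bond order; under 40% counts as early and over 60% as late, so it is early; the per cent of the stretch measures something else, the place on the way.

And in what sequence do C5-C9 and C1-C6 move? C5-C9 has made half of its change by 56% of the stretch of the path in which the bonds change, and C1-C6 has made half of its change by 59% of that stretch. The blind forecast that C5-C9 would change before C1-C6 along the path stays open: the calculation does not settle it.

Next, the course of the path as a whole: the forecast that the path would run in one stage holds: the path runs in one stage.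

How high is the climb, then? The calculation gives a barrier that comes to 21.0 kcal/mol above the minimum at the reactant end of the path, in electronic energy at ωB97M-V/def2-TZVP//B3LYP-D3(BJ)/def2-SVP in the gas phase. Beside it stands a barrier that comes to 15.9 kcal/mol above the minimum at the reactant end of the path, in electronic energy at B3LYP-D3(BJ)/def2-SVP in the gas phase. The blind forecast of 24.0 kcal/mol for the barrier in electronic energy above the minimum at the reactant end of the path at B3LYP-D3(BJ)/def2-SVP in the gas phase proved 8.1 kcal/mol too high.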